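Student: Given `C[N:8]1C(N)(N)N[CH:1]=[CH:3]1>>C[N@+:8]12C(N)(N)N[C@H:1]1[CH-:3]2`, what has to be made at N8-C1 and what has to be given up at C3-C1?

Tutor: In this step a carbon-nitrogen bond forms and a carbon-carbon double bond becomes a single bond; the steps of its class, steps that start from one molecule, taken from a public data set and computed anew, all share this pattern of bonds between the same elements. The class takes in which changing bonds share an atom and leaves out all else in a structure; in size the members go up to 10 non-hydrogen atoms.

Take the two bonds in turn. N8-C1 forms, between two atoms that share the neighbour C3 in the reactant. C3-C1 drops to a single bond.

Now the reactant that carries them. It is one neutral molecule built on a five-membered ring. The ring holds N8, C3, C1, a nitrogen bearing one hydrogen, and a carbon bearing two amino groups, and that carbon closes the ring onto N8. N8 carries a methyl group and is also bonded to the diamino carbon and to C3. C1 and C3 each bear one hydrogen, and C1 is the ring atom bonded to the nitrogen with its hydrogen.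

The product is a bicycle with N8-C1 as the shared bond. One ring is a three-membered ring of N8, C1 and C3. The other is a four-membered ring of N8, the diamino carbon, the nitrogen bearing hydrogen, and C1. N8 is now bonded to the methyl carbon, the diamino carbon, C3 and C1, and bears a formal positive charge. C1 is a stereocentre with its hydrogen. C3 keeps one hydrogen, has bonds to N8 and C1, and bears a formal negative charge.

One level throughout, B3LYP-D3(BJ)/def2-SVP, geometries and harmonic frequencies included; 298.15 K, an ideal gas at 1 atm; in this class one molecule passes through the saddle point; each barrier is taken from the minimum at the reactant end of the path. A free energy of activation holds more than the electronic barrier: the changes in zero-point energy and thermal enthalpy, and the entropy change times minus the temperature. The electronic barrier of this step, 91.5 kcal/mol, becomes 89.6 kcal/mol in free energy: the correction amounts to -1.9 kcal/mol. Four in five of 77 counted steps of the class show a correction from -2.6 kcal/mol to 0.0 kcal/mol, median -1.3 kcal/mol; this step's correction lies inside that range. For a further step of the class: its electronic barrier less 1.3 kcal/mol, margin 1.3 kcal/mol: enough in at least four of five counted steps. 91.5 kcal/mol less 1.3 kcal/mol leaves 90.2 kcal/mol; computed: 89.6 kcal/mol; the gap, 0.6 kcal/mol, lies inside the margin.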